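The bonds to make and break in `COc1ccccc1[CH2:7][CH2:5][Se@:6](C)=[O:8]>>COc1ccccc1[CH:7]=[CH2:5].C[Se:6][OH:8]` are these: H7-O8 forms, H7-C7 breaks and C5-Se6 breaks. As drawn, from left to right, this step is a selenoxide syn elimination.

The drawing shows what each atom carries. C7 stands on the benzene ring, next to the ring position that bears the methoxy group. C5 is the methylene carbon joined to C7 and Se6, and Se6 also bears a methyl group and O8. H7 passes from C7 to O8, Se6-O8 drops to a single bond, and C7-C5 rises to a double bond in the alkene `[CH2:5]=[CH:7]c1ccccc1OC`. Selenium leaves with its methyl group as `C[Se:6][OH:8]`, in which O8 holds the former H7.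

Where do the structures of this step come from? The saddle point and the minima on both sides were optimised at B3LYP-D3(BJ)/def2-SVP in gas phase, and each other level here is a single point on those geometries. Three questions are open. How high is the barrier at each level? What does the reaction energy come to? By how much does each single-point barrier differ from the barrier at the level of the geometry?

For what comes next, the level is B3LYP-D3(BJ)/def2-SVP in the gas phase, the energies are given in electronic energy and a barrier is counted from the reactant at its lowest located minimum, unless something else is named. The calculation finds a barrier of 18.1 kcal/mol at B3LYP-D3(BJ)/def2-SVP in the gas phase, in electronic energy, above the reactant at its lowest located minimum.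

What do the single points give? The same structures carry a barrier of 18.3 kcal/mol at B3LYP/def2-SVP//B3LYP-D3(BJ)/def2-SVP in the gas phase, in electronic energy, above the reactant at its lowest located minimum. A further single point brings a barrier of 19.0 kcal/mol at PBE0-D3(BJ)/def2-SVP//B3LYP-D3(BJ)/def2-SVP in the gas phase, in electronic energy, above the reactant at its lowest located minimum. On the other basis set, the saddle point and its minima show a barrier of 24.3 kcal/mol at M06-2X/def2-TZVP//B3LYP-D3(BJ)/def2-SVP in the gas phase, in electronic energy, above the reactant at its lowest located minimum. The remaining level comes to a barrier of 25.4 kcal/mol at ωB97M-V/def2-TZVP//B3LYP-D3(BJ)/def2-SVP in the gas phase, in electronic energy, above the reactant at its lowest located minimum.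

Now the balance between the two sides of the step. It comes out as a reaction energy of 2.9 kcal/mol at B3LYP-D3(BJ)/def2-SVP in the gas phase, in electronic energy, between the separate, relaxed molecules of the two sides. The next entry is a reaction energy of -4.9 kcal/mol at B3LYP/def2-SVP//B3LYP-D3(BJ)/def2-SVP in the gas phase, in electronic energy, between the separate, relaxed molecules of the two sides. After it stands a reaction energy of 6.8 kcal/mol at PBE0-D3(BJ)/def2-SVP//B3LYP-D3(BJ)/def2-SVP in the gas phase, in electronic energy, between the separate, relaxed molecules of the two sides. On the other basis set there is a reaction energy of 2.5 kcal/mol at M06-2X/def2-TZVP//B3LYP-D3(BJ)/def2-SVP in the gas phase, in electronic energy, between the separate, relaxed molecules of the two sides. Beside it stands a reaction energy of 3.7 kcal/mol at ωB97M-V/def2-TZVP//B3LYP-D3(BJ)/def2-SVP in the gas phase, in electronic energy, between the separate, relaxed molecules of the two sides.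

How far does each single-point barrier stand from the barrier at the level of the geometry? In electronic energy in the gas phase, the change from B3LYP-D3(BJ)/def2-SVP to B3LYP/def2-SVP//B3LYP-D3(BJ)/def2-SVP moves the barrier, counted from the reactant at its lowest located minimum, by 0.2 kcal/mol: the two values count as about the same. For the next level, in electronic energy in the gas phase, the change from B3LYP-D3(BJ)/def2-SVP to PBE0-D3(BJ)/def2-SVP//B3LYP-D3(BJ)/def2-SVP moves the barrier, counted from the reactant at its lowest located minimum, by 0.9 kcal/mol: the two values count as about the same. On the other basis set, in electronic energy in the gas phase, the change from B3LYP-D3(BJ)/def2-SVP to M06-2X/def2-TZVP//B3LYP-D3(BJ)/def2-SVP raises the barrier, counted from the reactant at its lowest located minimum, by 6.2 kcal/mol. Finally, in electronic energy in the gas phase, the change from B3LYP-D3(BJ)/def2-SVP to ωB97M-V/def2-TZVP//B3LYP-D3(BJ)/def2-SVP raises the barrier, counted from the reactant at its lowest located minimum, by 7.3 kcal/mol.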